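Two molecules stand on the left and one on the right: `O=[N+]([O-])/[CH:8]=[CH:6]/[CH:9]=[CH2:7].C=CC(=O)[CH:2]=[CH2:3]>>C=CC(=O)[C@H:2]1[C@H:8]([N+](=O)[O-])[CH:6]=[CH:9][CH2:7][CH2:3]1`.

The step drawn here, read from left to right, is a Diels-Alder reaction.

What sits at the reacting atoms? In the nitrobutadiene, the nitro group is bonded to C8, which is one end of the four-carbon chain C8, C6, C9, C7. The other end of that chain, C7, is a methylene end. In the divinyl ketone, C2 carries the carbonyl group and C3 is a methylene end. A second vinyl group stands on the far side of that carbonyl group.

Which bonds are new on the product side? C7-C3 forms between the two methylene ends. C8-C2 forms between the carbon bearing the nitro group and the carbon bearing the carbonyl group.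

Which bonds are gone? No bond between two atoms is lost outright; the losses are double bonds. C6-C8 drops to a single bond, C7-C9 drops to a single bond, and C3-C2 drops to a single bond. C9-C6 rises to a double bond.

What molecule stands on the right? It is a single cyclohexene, a ring of six carbons. The nitro group and the acryloyl group sit on neighbouring ring atoms, and the drawing gives each of these two atoms a defined configuration.

Both reaction energies are differences between the separate, relaxed molecules of the two sides, product side less reactant side; throughout this class two molecules become one; the level is B3LYP-D3(BJ)/def2-SVP in the gas phase, for geometries and harmonic frequencies too. This step's reaction energy: -46.9 kcal/mol in electronic energy, -41.7 kcal/mol with zero-point energy; the correction is +5.2 kcal/mol. The correction is a change in zero-point energy, the energy that every vibration keeps even at absolute zero: one molecule made from two has more vibrations than the two had together. Over 22,029 computed steps of every class in which two molecules become one (up to 28 non-hydrogen atoms), the correction has a median of +4.5 kcal/mol, and four in five lie between +3.4 kcal/mol and +5.6 kcal/mol; where no class is known, add 4.5 kcal/mol to the electronic reaction energy and keep a margin of 1.1 kcal/mol. That margin comes from the classes counted, most of them cycloadditions, and holds less often outside them. Among 4,083 counted steps of this class the median correction is +5.1 kcal/mol; +3.6 kcal/mol to +5.6 kcal/mol holds four in five; this step lies inside that range. The class's rule gives a further step's reaction energy with zero-point energy as its electronic reaction energy plus 5.1 kcal/mol, give or take 1.5 kcal/mol, that range's farthest reach from its median; what the margin covers is the correction's spread, not the error of a reaction energy. For this step the count of molecules alone leads to -42.4 kcal/mol, the calculation to -41.7 kcal/mol: a gap of 0.7 kcal/mol, inside the count's margin of 1.1 kcal/mol. The class's rule on this step: -46.9 kcal/mol plus 5.1 kcal/mol gives -41.8 kcal/mol, 0.1 kcal/mol from the computed -41.7 kcal/mol, inside the class's margin of 1.5 kcal/mol; on this step the class's rule is the closer of the two.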